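`N[C-:2](N)[NH+:8]=[CH2:9].N[CH2:7]N`

Two amino groups sit on C2 and two on C7 in the reaction as drawn: `N[C-:2](N)[NH+:8]=[CH2:9].N[CH2:7]N>>N[C:2](N)([NH:8][CH3:9])[CH:7](N)N`. In this step a carbon-carbon bond forms, a carbon-hydrogen bond forms, a carbon-hydrogen bond breaks and a carbon-nitrogen double bond becomes a single bond; the steps of its class, steps that start from two molecules, taken from a public data set and computed anew, all share this pattern of bonds between the same elements. In the steps of one class the same bonds change and the same ones share an atom; the members have at most 10 non-hydrogen atoms.

What is each molecule? The first reactant, `[CH2:9]=[NH+:8][C-:2](N)N`, is an open chain of C2, N8 and C9. C2 bears its two amino groups and a formal negative charge. Its neighbour N8 bears one hydrogen and a formal positive charge, and it is double-bonded to C9, a methylene end. The two charges sit on adjacent atoms, and the molecule as a whole is neutral. The second reactant, `N[CH2:7]N`, is diaminomethane: C7 bears its two amino groups and two hydrogens, and one of these hydrogens is H7.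

Which bonds must change to reach the right-hand side? C2-C7 forms, and this new bond joins the two molecules into one. C7-H7 breaks and C9-H7 forms, with H7 the same atom on both sides of the arrow. C7 and C9 lie in different molecules on the left, so H7 ends on a carbon of the other molecule.

What is new in the product? In `[CH3:9][NH:8][C:2](N)(N)[CH:7](N)N`, C2 carries no formal charge and bears two amino groups, N8 and C7. C7 bears two amino groups, C2 and one hydrogen. N8, also free of formal charge, bears one hydrogen and has single bonds to C2 and C9. C9 is a methyl group.

Both barriers count from the separated molecules, at B3LYP-D3(BJ)/def2-SVP, with geometries and harmonic frequencies of that level, as ideal gases at 298.15 K and 1 atm each; in this class two molecules meet at the saddle point. A Gibbs free energy of activation adds to the electronic barrier the changes in zero-point energy, thermal enthalpy and, times minus the temperature, entropy. In free energy the barrier of this step reads 22.7 kcal/mol, in electronic energy 11.7 kcal/mol: they differ by the correction, +11.0 kcal/mol. At the saddle point the two partners travel and tumble as one body; the free motion that is lost shows in the entropy term, +13.4 kcal/mol by itself. 64 of this class's steps give a median correction of +9.7 kcal/mol; their middle four fifths span +8.0 kcal/mol to +11.4 kcal/mol; the step told here lies inside that range. With only the electronic barrier of a further step in hand: add 9.7 kcal/mol, keep 1.7 kcal/mol as margin; at least four of five counted steps lay inside. Checked on this step itself: 21.4 kcal/mol from the rule, 22.7 kcal/mol from the calculation, a distance of 1.3 kcal/mol, inside the margin.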